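`c1coc(/[CH:5]=[CH:7]/[CH:8]=[CH2:6])c1.CNC(=O)[CH:1]=[CH2:3]`

My notes quote several barriers for one and the same saddle point, so which number is "the barrier"?

Start with the bonds to be made, C6-C1 and C5-C3, in the step as drawn: `c1coc(/[CH:5]=[CH:7]/[CH:8]=[CH2:6])c1.CNC(=O)[CH:1]=[CH2:3]>>CNC(=O)[C@@H:1]1[CH2:6][CH:8]=[CH:7][C@H:5](c2ccco2)[CH2:3]1`. The step drawn here, read from left to right, is a Diels-Alder reaction. The dienophile `[CH2:3]=[CH:1]C(=O)NC` has its double bond between C1 and C3, with the methylcarbamoyl group on C1. The diene `[CH2:6]=[CH:8]/[CH:7]=[CH:5]/c1ccco1` runs through C5, C7, C8 and C6, with the furan ring on C5. Read the two sides against each other. C1-C3 drops to a single bond, C6-C8 and C7-C5 drop to single bonds, and C8-C7 rises to a double bond. The product carries a ring of six carbon atoms: C1, C6, C8, C7, C5 and C3. The transition state between the two sides is endo, with the amide carbonyl group s-cis to the C1-C3 double bond, and its reacting atoms form a ring of six.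

Now your question splits into three. How high does that saddle point stand above the starting molecules? What becomes of the figure as each term joins the electronic energy? And where does the step lead?

A figure needs a setting before it means anything. The setting, unless another is named: electronic energy, ωB97M-V/def2-TZVP//B3LYP-D3(BJ)/def2-SVP, the gas phase, with a barrier measured from the separated molecules. In that setting the step has a 19.0 kcal/mol barrier at ωB97M-V/def2-TZVP//B3LYP-D3(BJ)/def2-SVP in the gas phase, in electronic energy, above the separated molecules.

Now climb the ladder of energies one rung at a time, with the saddle point itself untouched. The next rung is a 20.8 kcal/mol barrier at ωB97M-V/def2-TZVP//B3LYP-D3(BJ)/def2-SVP in the gas phase, in electronic energy with zero-point energy, above the separated molecules. The rung after that is a 19.9 kcal/mol barrier at ωB97M-V/def2-TZVP//B3LYP-D3(BJ)/def2-SVP in the gas phase, in enthalpy, above the separated molecules. Set against the bottom of the ladder, going from electronic energy to enthalpy at B3LYP-D3(BJ)/def2-SVP in the gas phase moves the barrier, counted from the separated molecules, by 0.9 kcal/mol: the two values count as about the same.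

The following rung is a 34.0 kcal/mol barrier at ωB97M-V/def2-TZVP//B3LYP-D3(BJ)/def2-SVP in the gas phase, in free energy (harmonic, 1 atm), above the separated molecules. Counted as a shift, going from electronic energy to free energy (harmonic, 1 atm) at B3LYP-D3(BJ)/def2-SVP in the gas phase raises the barrier, counted from the separated molecules, by 15.0 kcal/mol. Low modes can be treated in another way, and that treatment brings a 35.0 kcal/mol barrier at ωB97M-V/def2-TZVP//B3LYP-D3(BJ)/def2-SVP in the gas phase, in free energy (low modes after Grimme, 1 atm), above the separated molecules.

One choice remains. The standard state of a free energy for a dissolved species is the fixed reference concentration at which that species is counted, given in moles per litre. At that reference the harmonic treatment brings a 32.1 kcal/mol barrier at ωB97M-V/def2-TZVP//B3LYP-D3(BJ)/def2-SVP in the gas phase, in free energy (harmonic, 1 M), above the separated molecules. The low-mode treatment at the same reference brings a 33.1 kcal/mol barrier at ωB97M-V/def2-TZVP//B3LYP-D3(BJ)/def2-SVP in the gas phase, in free energy (low modes after Grimme, 1 M), above the separated molecules.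

Each of these figures belongs to the one saddle point of this step, and the name of its kind of energy goes with it wherever it is quoted.

That leaves the far end of the path. The step has a reaction energy of -32.5 kcal/mol at ωB97M-V/def2-TZVP//B3LYP-D3(BJ)/def2-SVP in the gas phase, in electronic energy, between the minima at the two ends of the path. The path also has a reaction energy of -26.8 kcal/mol at B3LYP-D3(BJ)/def2-SVP in the gas phase, in electronic energy, between the minima at the two ends of the path.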